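How far have the two new bonds come when this step stands at its saddle point?

The reaction as drawn is `CC[CH:4]=[N+:1]=[N-:6].c1cc([C:8]#[CH:9])co1>>CC[C@@H:4]1[N:1]=[N:6][CH:9]=[C:8]1c1ccoc1`.

As drawn, from left to right, this step is a 1,3-dipolar cycloaddition of a diazo compound to an alkyne.

Partner A is `CC[CH:4]=[N+:1]=[N-:6]`, which bears N1, C4 and N6, and partner B is `[CH:9]#[C:8]c1ccoc1`, which bears C8 and C9. What has to change between them? C4 carries an ethyl group and one hydrogen and is joined to N1, and N1 is joined to the terminal N6. C8 carries the furan ring, and C9 carries one hydrogen. Two bonds form, C4-C8 and N6-C9. The product holds a new ring of five atoms. C4-N1 drops to a single bond. C8-C9, a triple bond in partner B, is drawn as a double bond in the product.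

Does the path pass through an intermediate on the way to that ring? The path has a single stage. The saddle point has a single imaginary frequency of 447i cm-1.

What do the two forming bonds look like there? The optimised structure has lengths of 2.28 Å for C4-C8 and 2.28 Å for N6-C9 at the transition state. The product end has a C4-C8 distance of 1.50 Å at the product end of the path and an N6-C9 distance of 1.42 Å.

How far is that in terms of bonding? Bond orders are Wiberg bond orders in the IAO basis and charges are IAO charges. The bond order of C4-C8 at the transition state, 0.28, and that of N6-C9, 0.28, are about the same. For the progress of each, C4-C8 has made 28% of its change in bond order at the transition state, and N6-C9 has made 24% of its change in bond order.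

Where does that place the saddle point between reactants and product? On average the two forming bonds stand at 26% of their change in bond order, and this is an early transition state.

What of the bonds that the partners bring along? Inside the partners, the saddle point has a bond order of 1.31 for C4-N1 at the transition state, a bond order of 2.51 for C8-C9 and a bond order of 2.27 for N1-N6.

Which partner gives electrons? Between the frontier orbitals, the gap from the HOMO of partner A to the LUMO of partner B at B3LYP-D3(BJ)/def2-SVP, 5.2 eV, and the gap from the HOMO of partner B to the LUMO of partner A at B3LYP-D3(BJ)/def2-SVP, 5.2 eV, are about the same. Partner A has C4 with a charge of -0.24 e at the reactant end of the path and C4 with a charge of -0.13 e at the transition state. Partner B has C8 with a charge of -0.04 e at the reactant end of the path and C8 with a charge of -0.07 e at the transition state.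

What does it cost to bend each partner into shape? The level is B3LYP-D3(BJ)/def2-SVP in the gas phase, the energies are given in free energy (low modes after Grimme, 1 M) and a barrier is counted from the separated molecules, unless something else is named. The electronic distortion energy of partner B at B3LYP-D3(BJ)/def2-SVP in the gas phase, 10.5 kcal/mol, is smaller than that of partner A, 16.0 kcal/mol. Against that stands an electronic interaction energy of -14.9 kcal/mol between the two distorted partners at the transition state at B3LYP-D3(BJ)/def2-SVP in the gas phase.

How high is the barrier? Keeping the structures of the saddle point and of the minima on both sides as B3LYP-D3(BJ)/def2-SVP gave them, the barrier in free energy (low modes after Grimme, 1 M) above the separated molecules in the gas phase is 23.6 kcal/mol at B3LYP-D3(BJ)/def2-SVP, 26.2 kcal/mol at M06-2X/6-311+G(d,p), 24.5 kcal/mol at PBE0-D3(BJ)/def2-TZVP and 26.8 kcal/mol at ωB97X-D/6-311+G(d,p).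

Where does the step end? It ends with a -41.0 kcal/mol reaction energy at B3LYP-D3(BJ)/def2-SVP in the gas phase, in free energy (low modes after Grimme, 1 M), between the separate, relaxed molecules of the two sides.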